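How high is the barrier in `COC(OC)[N:2]([SiH3:1])[C:6](C)=[O:7]>>COC(OC)/[N:2]=[C:6](\C)[O:7][SiH3:1]`, and what does its transition state look like?

The forecaster's first thought was of a cyclic transition state with the silicon bound to both N2 and O7, which it pictured as five-coordinate. Let us set that thought beside the drawing, one step at a time.

The step drawn here, read from left to right, is a 1,3-shift of a silyl group from nitrogen to oxygen.

On the left, N2 carries Si1, the dimethoxymethyl carbon and C6, and C6 carries the methyl group and a double bond to O7. On the right, Si1 sits on O7 and N2-C6 is drawn double. So Si1-O7 forms and Si1-N2 breaks, while N2-C6 rises to a double bond and C6-O7 drops to a single bond.

Now follow the forecaster's thinking from there. The forecaster reasoned that silicon would tolerate the five-coordinate arrangement well, so it expected a far easier passage than for a carbon group. The forecaster argued that the dimethoxymethyl group would pull electron density from the nitrogen lone pair. That would weaken Si1-N2 in the reactant and lower the barrier. The methyl group on C6 was thought to keep O7 basic enough to engage the silicon. The forecaster judged that a silyl group with only hydrogens would be small and accepting and would favour the five-coordinate geometry.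

For the transition state itself, the forecaster reasoned that both partial bonds would stretch to similar extents because the step would be close to thermoneutral and the ring would force both distances to be long. The forecaster expected Si1-N2 to come out slightly longer than Si1-O7, and it judged the transition state central.

Now we can turn to the calculation, taking your first question first. For the energies, unless something else is named, an energy here is an electronic energy with zero-point energy at M06-2X/def2-TZVP on geometries from B3LYP-D3(BJ)/def2-SVP in the gas phase, and a barrier is counted from the reactant at its lowest located minimum. The whole step carries a reaction energy of 3.1 kcal/mol in electronic energy with zero-point energy between the separate, relaxed molecules of the two sides at M06-2X/def2-TZVP//B3LYP-D3(BJ)/def2-SVP in the gas phase. The path runs in one stage. Crossing the transition state costs a barrier of 12.2 kcal/mol in electronic energy with zero-point energy above the reactant at its lowest located minimum at M06-2X/def2-TZVP//B3LYP-D3(BJ)/def2-SVP in the gas phase. The blind forecast of 21.0 kcal/mol for the barrier in electronic energy with zero-point energy above the reactant at its lowest located minimum at M06-2X/def2-TZVP//B3LYP-D3(BJ)/def2-SVP in the gas phase was 8.8 kcal/mol too high.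

Your second question starts with the geometry, and the bond to nitrogen is the place to begin. The breaking bond has an Si1-N2 distance of 1.79 Å at the reactant end of the path, then an Si1-N2 distance of 2.03 Å at the transition state. The forecast of 2.12 Å for Si1-N2 was 0.09 Å too long, which counts as a hit.

On the oxygen side stand an Si1-O7 distance of 1.72 Å at the product end of the path and an Si1-O7 distance of 1.92 Å at the transition state. The forecast of 2.02 Å for Si1-O7 was 0.10 Å too long, which counts as a hit.

Next, look at the electrons in these bonds. The bond orders are of Wiberg's kind, in the IAO basis and the charges are IAO charges, at B3LYP-D3(BJ)/def2-SVP. The optimised structure has an Si1-O7 bond order of 0.47 at the transition state and an Si1-N2 bond order of 0.46. The two bonds to C6 carry an N2-C6 bond order of 1.49 and a C6-O7 bond order of 1.32.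

Now compare each reacting atom with itself along the path. Si1 has a charge of 0.75 e on Si1 at the reactant end of the path and a charge of 0.78 e on Si1 at the transition state. N2 has a charge of -0.46 e on N2 at the reactant end of the path and a charge of -0.39 e on N2 at the transition state. O7 has a charge of -0.47 e on O7 at the reactant end of the path and a charge of -0.51 e on O7 at the transition state.

That leaves the look of the transition state, which we read from how far each bond has come. Si1-O7 has made 60% of its change in bond order, and Si1-N2 has made 48% of its change in bond order. On average the two forming and breaking bonds stand at 54% of their change in bond order. The two bonds also come with a synchronicity of 0.88 at the transition state. The blind forecast that the transition state would be central holds: this is a central transition state.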